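`C=[CH:3][C@@H:1](O)[CH:8]=O`

Take the starting material as it stands at the reactant end of the path, every bond still in place. C1 bears a hydroxyl group and one hydrogen, and it has two carbon neighbours. One neighbour is C3, the inner carbon of a vinyl group, which carries H3 and a double bond to a terminal methylene carbon. The other neighbour is C8, an aldehyde carbon with its double bond to oxygen. The three carbons sit in a row, C3, C1, C8, with H3 on one end of that row. The reaction as drawn is `C=[CH:3][C@@H:1](O)[CH:8]=O>>C=[C:3]=[CH:1]O.O=[CH2:8]`.

Read the two sides against each other. On the right stand two molecules, `C=[C:3]=[CH:1]O` and `[CH2:8]=O`. C1 keeps its hydroxyl group, and C3 now sits between two double bonds. C8 keeps its oxygen and now carries the former H3. At the reacting atoms, C8-H3 forms, C3-H3 breaks, C1-C8 breaks, and C1-C3 rises to a double bond. The reacting atoms H3, C3, C1 and C8 form a ring of four atoms at the transition state.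

That leaves three things open. Where on the path does the transition state lie? Do the carbon-carbon break and the hydrogen shift run together, or one after the other? And how high is the climb?

In outline, the path has a single stage. For what comes next, energies are given in electronic energy at B3LYP-D3(BJ)/def2-SVP in the gas phase, unless something else is named, and a barrier is counted from the minimum at the reactant end of the path. For the bonds, the bond orders are of Wiberg's kind, in the IAO basis.

Three bonds carry the story along the path: C8-H3, C3-H3 and C1-C8. For C1-C8 the thing to ask is how much of the link between the two carbons remains; for H3, how close it stands to C8. Put those two questions to the molecule in mid-stretch. At 50% of the stretch of the path in which the bonds change the electronic energy at B3LYP-D3(BJ)/def2-SVP in the gas phase is 69.5 kcal/mol above the minimum at the reactant end of the path, with C8-H3 at 1.93 Å (bond order 0.05), C3-H3 at 1.11 Å (0.83), C1-C8 at 2.13 Å (0.36).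

Now the matter of sequence. Along the path C1-C8 changes before C8-H3, and along the path C3-H3 lags behind C1-C8.

Next comes the top of the climb, and where it lies. The transition state comes at 77% of the stretch of the path in which the bonds change, and judged by how far the bond changes have come, the transition state is central. Look at H3 there, with its two carbon partners C3 and C8, and at the C1-C8 distance once more. At 77% of the stretch of the path in which the bonds change the electronic energy at B3LYP-D3(BJ)/def2-SVP in the gas phase is 84.0 kcal/mol above the minimum at the reactant end of the path, with C8-H3 at 1.38 Å (bond order 0.36), C3-H3 at 1.30 Å (0.44), C1-C8 at 2.28 Å (0.22).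

The height of the step comes out as a barrier of 84.0 kcal/mol in electronic energy above the minimum at the reactant end of the path at B3LYP-D3(BJ)/def2-SVP in the gas phase. Beside it stands a barrier of 92.0 kcal/mol in electronic energy above the minimum at the reactant end of the path at ωB97M-V/def2-TZVP//B3LYP-D3(BJ)/def2-SVP in the gas phase.

Past the top, the same hydrogen and the same two carbons are what to read again. At 99% of the stretch of the path in which the bonds change the electronic energy at B3LYP-D3(BJ)/def2-SVP in the gas phase is 60.3 kcal/mol above the minimum at the reactant end of the path, with C8-H3 at 1.13 Å (bond order 0.85), C3-H3 at 1.99 Å (0.02), C1-C8 at 2.40 Å (0.08). The point at 99% of that stretch is not the path's end: its energy stands 24.4 kcal/mol above the minimum at the product end of the path. The step has a reaction energy in electronic energy between the minima at the two ends of the path at B3LYP-D3(BJ)/def2-SVP in the gas phase that comes to 35.9 kcal/mol.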